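I start with the drawing: `FC(F)(F)[C:9](=[O:8])[C@:3]1([O-:7])CC[CH2:5]1>>FC(F)(F)[C@@:9]1([O-:8])[C:3](=[O:7])CC[CH2:5]1`. C3 carries the alkoxide oxygen O7. Next to it stands C9, a carbonyl carbon with O8 and the trifluoromethyl group on it. C5 is a ring methylene bonded to C3. The reactant holds a four-membered ring. The product holds a five-membered ring. In the product, C9 holds O8, the trifluoromethyl group, C3 and C5, and C3 is a ketone carbon.

The step drawn here, read from left to right, is an alpha-ketol rearrangement of an alkoxide, a carbon group passing from the carbinol carbon to the carbonyl carbon.

Now I list the changes. One bond forms: C5-C9. One bond breaks: C3-C5. O7-C3 rises to a double bond. C9-O8 drops to a single bond.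

That leaves me with open questions. How long are the two reacting bonds at the saddle point? Which has come further? How high is the step?

I go to the transition state. The optimised structure has C5-C9 at 2.27 Å and C3-C5 at 1.91 Å at the transition state. For scale, I note a C3-C5 distance of 1.57 Å at the reactant end of the path and a C5-C9 distance of 1.55 Å at the product end of the path.

Which motion carries the molecule over the saddle point? The calculation finds a single imaginary frequency of 346i cm-1. C3-C5 makes up 95% of the stretching of the two forming and breaking bonds in the imaginary mode.

Next I need bond orders, and I fix their meaning: bond orders are Wiberg bond orders in the IAO basis and charges are IAO charges, at B3LYP-D3(BJ)/ma-def2-SVP (with p functions on hydrogen). At the saddle point I read C5-C9 with a bond order of 0.22 at the transition state and C3-C5 with a bond order of 0.52. C5-C9 stands at 23% of its change in bond order, and C3-C5 stands at 45% of its change in bond order. I can settle the comparison now: at the transition state, C5-C9 is less advanced than C3-C5.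

What about the two carbon-oxygen bonds? Here I find O7-C3 with a bond order of 1.35 at the transition state and C9-O8 with a bond order of 1.61.

Where does this point lie between reactant and product? This is an early transition state, and the path runs in one stage.

Now for the height. Energies are given in electronic energy at ωB97M-V/def2-TZVP//B3LYP-D3(BJ)/ma-def2-SVP (with p functions on hydrogen) in a conductor-like polarizable continuum model of water and a barrier is counted from the reactant at its lowest located minimum, unless something else is named; the geometries were optimised in that medium too. The climb comes out as a barrier of 9.1 kcal/mol above the reactant at its lowest located minimum, in electronic energy at ωB97M-V/def2-TZVP//B3LYP-D3(BJ)/ma-def2-SVP (with p functions on hydrogen) in a conductor-like polarizable continuum model of water.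

Where does the step end? It ends with a -30.6 kcal/mol reaction energy between the reactant and the product, each at its lowest located minimum, in electronic energy at ωB97M-V/def2-TZVP//B3LYP-D3(BJ)/ma-def2-SVP (with p functions on hydrogen) in a conductor-like polarizable continuum model of water.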